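A: The forecaster's first thought on seeing `O=CC[C@@H:9]1[O:2][CH2:7]1` and `O=CC[CH2:9][O+:2]=[CH-:7]` was that the product should be the costly end of the path. It reasoned that a carbon holding on to oxygen alone would lie above a closed three-membered ring.

B: Let me read the drawing before we go on. C9, O2 and C7 make up the ring, C9 carries the side chain with the aldehyde, and H7 sits on C7. What has to change?

A: C9-C7 breaks, which opens the ring. C7-H7 breaks and C9-H7 forms, so the hydrogen passes from one ring carbon to its neighbour. C7 stays attached to O2 and is drawn with a formal negative charge, next to a formal positive charge on O2. The three reacting atoms C9, C7 and H7 form a three-membered ring at the saddle point.

B: How did the forecaster get from there to a barrier?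

A: The forecaster reasoned that the oxygen lone pair would help the bare carbon. It still expected the step to cost a great deal of energy. The forecaster argued that the barrier would have to exceed the reaction energy, and it guessed the barrier on that ground. The side chain was thought to be a spectator.

B: What did it expect of the saddle point itself?

A: The forecaster inferred that a product of such energy should give a saddle point looking like that product. It expected C9-C7 to be stretched until nothing covalent would remain. It expected H7 to bridge the two carbons, and it thought that H7 would stand closer to C9 than to C7.

B: Then the geometry comes next. Where do the atoms stand?

A: The starting point is the ring bond, with C9-C7 measuring 1.47 Å at the reactant end of the path. At this level the saddle point has C9-H7 at 1.17 Å and C7-H7 at 1.59 Å and C9-C7 at 1.88 Å at the transition state. The new bond ends with C9-H7 measuring 1.10 Å at the product end of the path.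

B: Distances are one measure. How far have the bonds changed by bond order?

A: A word on the measure: charges are IAO charges and bond orders are Wiberg bond orders in the IAO basis, at B3LYP-D3(BJ)/def2-SVP. By that count, the three forming and breaking bonds have made 73% of their change in bond order on average at the transition state. For the ring bond the calculation gives a C9-C7 bond order of 0.36, and for the arriving hydrogen a C9-H7 bond order of 0.68.

B: Which motion carries the system across the top?

A: The calculation finds a single imaginary frequency of 437i cm-1, and C7-H7 makes up 84% of the stretching of the three forming and breaking bonds in the imaginary mode. As for the course of the path, the path has a single stage.

B: Does charge build up on C7, as the drawing has it?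

A: The calculation gives a charge of -0.06 e on C7 at the reactant end of the path and a charge of -0.12 e on C7 at the transition state.

B: Now the energies. On what footing are they given?

A: For the convention, what follows is electronic energy at M06-2X/def2-TZVP on geometries from B3LYP-D3(BJ)/def2-SVP in the gas phase wherever nothing else is named, with each barrier counted from the minimum at the reactant end of the path. This level of theory gives a barrier of 79.4 kcal/mol, with a reaction energy of 49.4 kcal/mol between the minima at the two ends of the path at M06-2X/def2-TZVP.

B: Then take the guesses one at a time. What of the height?

A: On the height, the blind forecast of 68.0 kcal/mol for the barrier at M06-2X/def2-TZVP came out 11.4 kcal/mol too low.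

B: What of the look of the saddle point?

A: On that, the blind forecast that the transition state would be late holds: the transition state is late.

B: What of the two distances?

A: For the hydrogen, the blind forecast of 1.35 Å for C9-H7 at the transition state came out 0.18 Å too long. For the ring bond, the forecast of 2.20 Å for C9-C7 came out 0.32 Å too long.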